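Let us put the two drawings side by side and begin where the forecaster began. On seeing `C=[C:8]([CH:6]=O)[C:9](=O)[O:5]N` go to `C=[C:8]=[C:9]=O` and `N[O:5][CH:6]=O`, the forecaster pictured a single cyclic event among C6, C8, C9 and O5. In that event the formyl carbon would be handed from carbon to oxygen. We can read the bookkeeping straight off the structures. C6 is the formyl carbon, attached to C8. C9 is the ester carbonyl carbon, also attached to C8, and it carries O5, which in turn bears the amino group. On the product side C6 sits on O5, and C8 and C9 are left as neighbours in a cumulated chain. C6-O5 forms, C8-C6 breaks, C9-O5 breaks.

How high did the forecaster think the climb would be? The forecaster reasoned that a ring this tight should be costly for a plain shift of a group. It thought that the lone pairs and the pi orbitals of the two carbonyl groups could ease the reorganisation, so that the barrier would stay below that of a bare forbidden shift. The forecaster argued that two strong sigma bonds would be given up for one new sigma bond and a cumulene, which it judged a poor product. On that count it expected a high barrier all the same.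

And the look of the saddle point? The forecaster reasoned that products lying above the reactant should lend their shape to the transition state. It expected C8-C6 to be strongly stretched there, and it expected C9-O5 to be largely gone as well. The forecaster concluded that the transition state would be late.

Now we turn to the calculation, and we start with geometry. The bond between the formyl carbon and the vinylic carbon comes up for inspection. The optimised reactant has a C8-C6 distance of 1.50 Å at the reactant end of the path, and the saddle point shows a C8-C6 distance of 1.64 Å at the transition state. On this carbon-carbon distance, the forecast of 2.15 Å for C8-C6 was 0.51 Å too long.

Next we look at the ester bond. Here we find a C9-O5 distance of 1.35 Å at the reactant end of the path, against a C9-O5 distance of 2.15 Å at the transition state. The forecast of 1.95 Å for C9-O5 was 0.20 Å too short. The third side of the ring is the new contact, for which the computed structure has a C6-O5 distance of 1.59 Å, on its way to a C6-O5 distance of 1.35 Å at the product end of the path.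

Lengths of different kinds of bond are awkward to set against one another, so we want a common scale. A word on definitions: by bond order is meant the Wiberg bond order in the IAO basis, by charge the IAO charge, at B3LYP-D3(BJ)/def2-SVP. On that scale, C9-O5 has covered 82% of the way to its product bond order at the transition state, whereas C8-C6 has covered 29% of the way to its product bond order. For the forming bond, C6-O5 has covered 59% of the way to its product bond order. The bond that stays in the chain, between the two carbons of the future cumulene, shows a C9-C8 bond order of 1.26. Pooling the three, on average the three forming and breaking bonds stand at 56% of their change in bond order. That brings us to the question of where the saddle point sits between the two ends: the blind forecast that the transition state would be late does not hold: the transition state is central.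

What remains on the board is the energy. Our convention for it: barriers are counted from the minimum at the reactant end of the path; unless something else is named they are given in electronic energy, in the gas phase, at ωB97M-V/def2-TZVP//B3LYP-D3(BJ)/def2-SVP. For this four-membered ring of reacting atoms the calculation gives a barrier of 72.2 kcal/mol in electronic energy above the minimum at the reactant end of the path at ωB97M-V/def2-TZVP//B3LYP-D3(BJ)/def2-SVP in the gas phase. Set against that number, the blind forecast of 52.0 kcal/mol for the barrier in electronic energy above the minimum at the reactant end of the path at ωB97M-V/def2-TZVP//B3LYP-D3(BJ)/def2-SVP in the gas phase was 20.2 kcal/mol too low.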